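On seeing the structures, the forecaster thought of a shift of a methyl group between two neighbouring ring atoms, with the ring staying closed. The reactant `Cc1cn(C)nn1` is a five-membered ring of three nitrogen atoms and two carbon atoms; with labels it is written `C[c:1]1[n:5][n:8][n:2]([CH3:9])[cH:6]1`. The methyl carbon C9 is bonded to N2, and N2 is bonded to C6, which carries one hydrogen atom. In the product `C[C:1]1=[N:5][N:8]=[N:2][C@H:6]1[CH3:9]` the same methyl carbon is bonded to C6. Between the two drawings C9-N2 breaks and C9-C6 forms. The three atoms C9, N2 and C6 make up the ring of three reacting atoms at the transition state.

The forecaster pictured C9 bridging N2 and C6 at the saddle point, and it reasoned that both partial bonds would be stretched beyond their values in either minimum. The forecaster reasoned that the reactant ring has a delocalised stabilisation which the product would lack, since C6 would become a tetrahedral carbon atom and the remaining double bonds would be localised. To the forecaster this loss should make the product the less stable side. The forecaster argued that a migrating alkyl carbon has no lone pair that could support the bridged arrangement. From these two reasons the forecaster expected a very costly step. The second methyl group, on C1, was expected to count for nothing in this. The forecaster inferred that a saddle point before a less stable product should look like that product, so it expected a late transition state. The new bond to C6 was expected to be the somewhat longer of the two partial bonds, and the bond to N2 was expected to be strongly stretched.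

The data set of Grambow, Pattanaik and Green reports no path followed down from this saddle point; it checked that the motion of the imaginary mode fits the bonds that change. The saddle point and the energies at ωB97X-D3/def2-TZVP are the set's: electronic energies with zero-point energy in the gas phase, each side as the set optimised it. Ours, at B3LYP-D3(BJ)/def2-SVP on the set's geometries, are the bond orders (Wiberg, IAO basis), the IAO charges and any energy named at that level.

The geometry comes before the energies. For the breaking bond, the calculation gives C9-N2 measuring 1.44 Å in the reactant. For the forming bond, it gives C9-C6 measuring 1.52 Å in the product. Between these two pictures stands the saddle point, where the calculation gives 1.93 Å for C9-C6 and 1.85 Å for C9-N2 at the transition state. The bond orders describe the same bridged methyl carbon: the calculation gives a bond order of 0.43 for C9-C6 and a bond order of 0.48 for C9-N2. On how far each has come: C9-C6 stands at 44% of its change in bond order, and C9-N2 stands at 52% of its change in bond order. As an average, the two forming and breaking bonds have made 48% of their change in bond order on average.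

The ring responds as well. Around it the calculation gives a bond order of 1.38 for N2-N8, a bond order of 1.32 for C6-C1 and a bond order of 1.45 for C1-N5. The remaining nitrogen-nitrogen bond shows a bond order of 1.41 for N5-N8. The charges tell where electron density sits on the three reacting atoms. In the reactant the calculation finds C9 with a charge of -0.29 e in the reactant, N2 with a charge of 0.05 e and C6 with a charge of -0.14 e. At the saddle point it finds C9 with a charge of -0.26 e at the transition state, N2 with a charge of -0.14 e and C6 with a charge of -0.06 e.

Now the energies. For the methyl shift the calculation gives a 68.9 kcal/mol barrier above the reactant. The balance between the two sides comes out as an 18.9 kcal/mol reaction energy. For the back reaction the calculation gives a reverse barrier of 50.0 kcal/mol above the product.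

The verdicts can be taken item by item. On the height of the saddle point: the blind forecast of 65.0 kcal/mol for the barrier lies 3.9 kcal/mol under the calculated value. On the forming bond: the blind forecast of 2.05 Å for C9-C6 at the transition state is 0.12 Å longer than the calculated value and counts as a hit. On the breaking bond: the forecast of 1.98 Å for C9-N2 is 0.13 Å longer than the calculated value and counts as a hit. On the position of the saddle point between the two sides: the blind forecast that the transition state would be late does not hold: this is a central transition state.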